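Which bonds have to be made and broken in `CO[C:1](=[O:9])[CH-:6][N+:7]#[C:5]C#N>>CO[c:1]1[o:9][c:5](C#N)[n:7][cH:6]1`, and how does the barrier of that step read in two kinds of energy?

The step drawn here, read from left to right, is a ring closure of a C-acyl nitrile ylide to an oxazole.

One bond has to be made, C5-O9, and none has to be broken outright. The reactant is an open chain. Its ester group has C1 as the carbonyl carbon, with O9 double-bonded to it and a methoxy group on it. C1 is joined to C6, which carries one hydrogen and a formal negative charge. C6 is joined to N7, which carries a formal positive charge and a triple bond to C5, and C5 bears a cyano group. In the same step C1-O9 drops to a single bond, C6-C1 rises to a double bond, and C5-N7, drawn triple in the reactant, is drawn double. The product `CO[c:1]1[cH:6][n:7][c:5](C#N)[o:9]1` is a ring of five atoms closed by C5-O9, free of formal charges, with the methoxy group on C1, the hydrogen on C6 and the cyano group on C5.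

The two barriers are taken from the reactant at its lowest located minimum; one level serves throughout, B3LYP-D3(BJ)/def2-SVP, for geometries and harmonic frequencies too; free energies are for an ideal gas at 1 atm, 298.15 K; in this class one molecule passes through the saddle point. To the electronic barrier are added the changes in zero-point energy and thermal enthalpy and the entropy term, which is minus the temperature times the change in entropy. This step's correction, +0.3 kcal/mol, is the barrier in free energy, 7.2 kcal/mol, less the electronic barrier, 6.9 kcal/mol. A lone molecule gives up neither its translation nor much of its rotation on the way up, so the entropy term stays small: +1.3 kcal/mol. A median correction of +0.9 kcal/mol comes from 54 counted steps of the class; the range 0.0 kcal/mol to +1.6 kcal/mol covers four of five; the step told here lies inside that range. The class's lesson for a further step: electronic barrier plus 0.9 kcal/mol for the barrier in free energy; a margin of 0.9 kcal/mol covered at least four in five counted steps. Checked on this step itself: 7.8 kcal/mol from the rule, 7.2 kcal/mol from the calculation, a distance of 0.6 kcal/mol, inside the margin.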